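`O=C1CC[N+:3](=[CH2:6])[N-:7]1.C[CH:8]=[CH2:2]>>C[C@@H:8]1[N:7]2C(=O)CC[N:3]2[CH2:6][CH2:2]1`

`O=C1CC[N+:3](=[CH2:6])[N-:7]1.CC(=O)N[CH:8]=[CH2:2]>>CC(=O)N[C@H:8]1[N:7]2C(=O)CC[N:3]2[CH2:6][CH2:2]1`

Taken from left to right as drawn, each of the two reactions is a 1,3-dipolar cycloaddition of an azomethine imine to an alkene.

The methyl member and the acetamido member differ in one group, the substituent on C8: a methyl group in the methyl member and an acetamido group, attached through its nitrogen, in the acetamido member. The left-hand side of each reaction holds two molecules. One, common to both members, is the azomethine imine: a five-membered ring of N3, N7, a carbonyl carbon and two methylene carbons, with a positive charge on N3, a negative charge on N7, and an exocyclic methylene carbon C6 double-bonded to N3. The other is the alkene, in which C8 is double-bonded to the terminal carbon C2. The right-hand side of each reaction is a single neutral molecule with two five-membered rings fused at N3 and N7. The new ring runs through N3, C6, C2, C8 and N7, and it holds two bonds absent from the left-hand side: C6-C2 and N7-C8. C6-N3 drops to a single bond and C2-C8 drops to a single bond, so both double bonds are gone, and the formal charges on N3 and N7 with them. The changed group sits directly on C8, an atom whose bonds change: on the left-hand side C8 is an alkene carbon, and on the right-hand side it is a ring carbon bonded to N7 and C2.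

One definition serves both members: right-hand side less left-hand side, taken between the separate, relaxed molecules of the two sides; structures are not part of the comparison: reactants and products are those optimised at B3LYP-D3(BJ)/def2-SVP for both levels; what is compared throughout is the electronic reaction energy in the gas phase; reaction energies are ranked with their signs, the more negative being the lower, and not ranked at 1.0 kcal/mol or less apart. At B3LYP-D3(BJ)/def2-SVP, -44.6 kcal/mol is computed as the reaction energy of the methyl member, -40.3 kcal/mol as that of the acetamido member; the methyl member's reaction energy is the lower of the two, by 4.3 kcal/mol. At B3LYP-D3(BJ)/def2-TZVP the reaction energy of the methyl member is -36.1 kcal/mol and that of the acetamido member -31.6 kcal/mol, so that the methyl member lies 4.5 kcal/mol lower. The acetamido member's reaction energy less the methyl member's equals the energy of an exchange on paper, in which the acetamido member's reaction runs forwards and the methyl member's backwards. Putting B3LYP-D3(BJ)/def2-TZVP in place of B3LYP-D3(BJ)/def2-SVP shifts the methyl member's reaction energy by +8.5 kcal/mol and the acetamido member's by +8.7 kcal/mol; the difference between the two changes by 0.2 kcal/mol, from +4.3 kcal/mol to +4.5 kcal/mol. For this class the count runs over 288 pairs, which draw on 303 reactions: the median sizes are 8.8 kcal/mol for the shift of a reaction energy and 0.5 kcal/mol for the change of a difference; in eight pairs out of ten the change stays at 1.1 kcal/mol or less; a lower member is named at B3LYP-D3(BJ)/def2-SVP in 200 pairs; at B3LYP-D3(BJ)/def2-TZVP that member stays lower in 179, gives way in none, and the call is too close in 21; this pair was itself counted for the class. For one more pair from the class, the difference at B3LYP-D3(BJ)/def2-TZVP can be put equal to the one at B3LYP-D3(BJ)/def2-SVP, a rule that is off by 1.1 kcal/mol or less eight times out of ten; of the 200 ranked pairs the ranking survives in 179; for a single reaction energy the median shift is 8.8 kcal/mol: at least twice a difference's 0.5 kcal/mol; whether either level is right in itself, these counts do not say. The rule, applied to this pair, misses by 0.2 kcal/mol, within the 1.1 kcal/mol allowed; and the methyl member keeps the lower reaction energy from B3LYP-D3(BJ)/def2-SVP to B3LYP-D3(BJ)/def2-TZVP.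

How often such an estimate holds was counted on some computed cases of the class; for further cases it may hold less often.

B3LYP-D3(BJ)/def2-TZVP puts the reaction energies too high: on the same geometries ωB97M-V/def2-TZVP gives -46.7 kcal/mol for the methyl member and -43.1 kcal/mol for the acetamido member.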